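Notes to self on the azide plus acrylamide step, `CC(C)(C)[N:8]=[N+:9]=[N-:1].NC(=O)[CH:5]=[CH2:7]>>CC(C)(C)[N:8]1[N:9]=[N:1][C@H:5](C(N)=O)[CH2:7]1`.

Start with what sits where. In `CC(C)(C)[N:8]=[N+:9]=[N-:1]` the tert-butyl group hangs on N8, N9 is the middle nitrogen with the formal positive charge, and N1 is the terminal nitrogen with the formal negative charge. In `NC(=O)[CH:5]=[CH2:7]` the primary amide group sits on C5, while C7 is the bare methylene end of the alkene. So the substituted nitrogen meets the unsubstituted carbon, and the terminal nitrogen meets the carbon that carries the amide.

Bond bookkeeping from the drawings: N8-C7 forms and N1-C5 forms. C7-C5 drops to a single bond, and N8-N9 drops to a single bond as well. The product `CC(C)(C)[N:8]1[N:9]=[N:1][C@H:5](C(N)=O)[CH2:7]1` keeps a double bond between N9 and N1 and has C5 as a stereocentre. At the saddle point the reacting atoms N8, N9, N1, C5 and C7 form a ring of five atoms, and the amide carbonyl group is s-cis to the reacting C7-C5 double bond.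

The saddle point and the minima on both sides were optimised at B3LYP-D3(BJ)/def2-SVP in the gas phase; the other levels are single points on those geometries.

Questions to keep open while reading on. How high is the climb at the level of the geometries? What does the same saddle point give when only the basis set is exchanged? What does it give when the other functional name is paired with the original basis set? And what about the energy of the whole step?

Convention before any energy: what follows is electronic energy at B3LYP-D3(BJ)/def2-SVP in the gas phase wherever nothing else is named, with each barrier counted from the separated molecules.

Barriers, all three side by side: with the saddle point and the minima on both sides kept as optimised at B3LYP-D3(BJ)/def2-SVP, the barrier in electronic energy above the separated molecules in the gas phase comes to 8.1 kcal/mol at B3LYP-D3(BJ)/def2-SVP, 12.8 kcal/mol at B3LYP-D3(BJ)/def2-TZVP and 7.5 kcal/mol at PBE0-D3(BJ)/def2-SVP.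

Now the reaction energies, same order of levels. For the level of the geometries the calculation gives a reaction energy in electronic energy between the separate, relaxed molecules of the two sides at B3LYP-D3(BJ)/def2-SVP in the gas phase that comes to -29.8 kcal/mol. Next in the list stands a reaction energy in electronic energy between the separate, relaxed molecules of the two sides at B3LYP-D3(BJ)/def2-TZVP//B3LYP-D3(BJ)/def2-SVP in the gas phase that comes to -22.2 kcal/mol. The third entry is a reaction energy in electronic energy between the separate, relaxed molecules of the two sides at PBE0-D3(BJ)/def2-SVP//B3LYP-D3(BJ)/def2-SVP in the gas phase that comes to -38.1 kcal/mol.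

Finally the shifts of the barrier against the geometry's own level. For the basis set exchange, going from B3LYP-D3(BJ)/def2-SVP to B3LYP-D3(BJ)/def2-TZVP//B3LYP-D3(BJ)/def2-SVP, in electronic energy in the gas phase, raises the barrier, counted from the separated molecules, by 4.7 kcal/mol. For the third level, going from B3LYP-D3(BJ)/def2-SVP to PBE0-D3(BJ)/def2-SVP//B3LYP-D3(BJ)/def2-SVP, in electronic energy in the gas phase, moves the barrier, counted from the separated molecules, by 0.6 kcal/mol, which counts as about the same. Outside that comparison, ωB97M-V/def2-TZVP, which benchmarks usually find more accurate, gives this step a barrier of 13.9 kcal/mol and a reaction energy of -31.9 kcal/mol on the same geometries.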